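In `F/[CH:3]=[CH:4]\[O:5][CH2:1][CH:9]=[CH2:6]` an ether oxygen, O5, links two three-atom pieces. On one side stands the methylene carbon C1, which carries the vinyl group made of C9 and the terminal methylene C6. On the other side O5 is bonded to C4 of a double bond whose other end, C3, bears the fluorine atom. The two ends of the chain are therefore C3 and C6, with a fluorine directly on one of the atoms that must bond.

What has to change to reach `F[C@H:3]([CH2:6][CH:9]=[CH2:1])[CH:4]=[O:5]`? C3-C6 forms and O5-C1 breaks. Around them C4-O5 rises to a double bond, giving the aldehyde, and C1-C9 rises to a double bond, while C3-C4 drops to a single bond and C9-C6 drops to a single bond. C3 becomes a stereocentre that holds the fluorine, the allyl group and the aldehyde carbon.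

What shape does the saddle point take? The reacting atoms form a ring of six atoms there, in a boat arrangement. This saddle point and the minima on both sides of it were optimised at B3LYP-D3(BJ)/def2-SVP in the gas phase; each further level is a single point on those structures.

How high is the climb, and how does the number depend on the level that is named with it? A convention is needed before any energy appears: energies are given in electronic energy at B3LYP-D3(BJ)/def2-SVP in the gas phase, unless something else is named, and a barrier is counted from the reactant at its lowest located minimum.

What does the same hybrid method with the other small basis set do to the barrier? In the calculation, set against B3LYP-D3(BJ)/def2-SVP, B3LYP/6-31G(d)//B3LYP-D3(BJ)/def2-SVP moves the barrier, counted from the reactant at its lowest located minimum, by 0.9 kcal/mol, which counts as about the same, both in electronic energy in the gas phase (this shift includes the effect of dropping the dispersion correction).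

And what of the remaining level? For this saddle point, set against B3LYP-D3(BJ)/def2-SVP, M06-2X/def2-TZVP//B3LYP-D3(BJ)/def2-SVP raises the barrier, counted from the reactant at its lowest located minimum, by 6.7 kcal/mol, both in electronic energy in the gas phase.

Which barriers stand behind these two shifts? Computed for this one step, the barrier in electronic energy above the reactant at its lowest located minimum in the gas phase, always with the saddle point and the minima on both sides as optimised at B3LYP-D3(BJ)/def2-SVP, comes to 28.7 kcal/mol at B3LYP-D3(BJ)/def2-SVP, 29.6 kcal/mol at B3LYP/6-31G(d) and 35.3 kcal/mol at M06-2X/def2-TZVP.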